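`C/[N:8]=[N+:9](\C)[N-:3]c1ccccc1.FC(F)(F)[C:2]#[CH:6]>>C[N:8]1[N:9](C)[N:3](c2ccccc2)[C:2](C(F)(F)F)=[CH:6]1`

`C/[N:8]=[N+:9](\C)[N-:3]c1ccccc1.C[C:2]#[CH:6]>>C[N:8]1[N:9](C)[N:3](c2ccccc2)[C:2](C)=[CH:6]1`

The two reactions drawn here belong to one class: read from left to right, each is a 1,3-dipolar cycloaddition of an azimine to an alkyne.

What stays the same in both reactions is the azimine, a chain of three nitrogen atoms. N8 carries a methyl group and is drawn double-bonded to N9; N9 carries a second methyl group and the formal positive charge; N3 carries a phenyl group and the formal negative charge. The partner in each reaction is a terminal alkyne, with C2 triple-bonded to C6 and a hydrogen on C6.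

The two reactions differ at one position, the group on C2: the trifluoromethyl member has a trifluoromethyl group there, and the methyl member has a methyl group. This group sits directly on a reacting atom, for C2 is one of the two alkyne carbons that take a new bond.

In each member two bonds form: N8-C6 joins one end of the azimine to the carbon bearing the hydrogen, and N3-C2 joins the other end to the carbon bearing the varied group. The drawing shows no bond breaking. N8-N9 drops to a single bond, and C6-C2 drops from a triple to a double bond.

Each product is a five-membered ring of N8, N9, N3, C2 and C6, drawn without formal charges, with three nitrogen atoms in a row and a double bond between C2 and C6. Methyl groups stand on N8 and N9, the phenyl group on N3 and a hydrogen on C6. C2, next to N3 in the ring, bears the trifluoromethyl group in the product of the trifluoromethyl member and the methyl group in the product of the methyl member.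

One set of geometries, from B3LYP-D3(BJ)/def2-SVP, serves both levels; electronic energy and the gas phase apply to every barrier here; gaps of 1.0 kcal/mol or less are left uncalled; for either member a barrier is the height above the separated molecules.

The trifluoromethyl member comes to a barrier of 3.5 kcal/mol at B3LYP-D3(BJ)/def2-SVP, the methyl member to one of 11.3 kcal/mol: the two lie 7.8 kcal/mol apart, and the trifluoromethyl member has the lower barrier.

For the trifluoromethyl member the barrier at B3LYP-D3(BJ)/def2-TZVP is 8.7 kcal/mol, for the methyl member it is 15.9 kcal/mol; the trifluoromethyl member's is the lower by 7.2 kcal/mol.

From B3LYP-D3(BJ)/def2-SVP to B3LYP-D3(BJ)/def2-TZVP the trifluoromethyl member's barrier moves by +5.2 kcal/mol and the methyl member's by +4.6 kcal/mol; the gap between the two, counted as the methyl member's barrier less the trifluoromethyl member's, changes from +7.8 kcal/mol to +7.2 kcal/mol, by 0.6 kcal/mol.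

Across 532 counted pairs of 359 reactions in this class, the sizes of the moves have these medians: 5.1 kcal/mol for a barrier, 0.6 kcal/mol for a gap; for eight of ten gaps the move is 1.4 kcal/mol or less; where the gap is called at B3LYP-D3(BJ)/def2-SVP, in 355 pairs, the order holds at B3LYP-D3(BJ)/def2-TZVP in 311, turns in none and is too close to call in 44; this pair is among those counted.

If a further pair of this class is in question, the estimate of the gap at B3LYP-D3(BJ)/def2-TZVP is the gap at B3LYP-D3(BJ)/def2-SVP, to within 1.4 kcal/mol in eight cases of ten; a single barrier is another matter: its median move, 5.1 kcal/mol, is at least twice the gap's, 0.6 kcal/mol; none of these numbers says how accurate either level is.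

For this pair the gap's move is 0.6 kcal/mol: within the 1.4 kcal/mol that covers eight cases of ten; the pair's order holds: the trifluoromethyl member has the lower barrier at B3LYP-D3(BJ)/def2-SVP and at B3LYP-D3(BJ)/def2-TZVP.

How often such an estimate holds was counted on some computed cases of the class; for further cases it may hold less often.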